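Start with what sits around the reacting atoms. In `[CH:9]#[N+:7][O-:2]` the carbon C9 carries one hydrogen and is triply bonded to N7, which bears the positive charge; the negative charge sits on the terminal oxygen O2. In `N#CCOC(=O)[CH:6]=[CH2:5]` the alkene has an unsubstituted methylene end, C5, and an inner carbon, C6, which carries the ester carbonyl. The ester oxygen is tied to a methylene group that ends in a cyano group, several bonds away from the atoms that react.

The product `N#CCOC(=O)[C@@H:6]1[CH:9]=[N:7][O:2][CH2:5]1` shows how the pieces join. C9-C6 forms and O2-C5 forms, so the carbon end of the three-atom partner goes to the ester-bearing carbon and the oxygen end goes to the methylene carbon. In the drawn structures C9-N7 drops to a double bond and C6-C5 drops to a single bond. The new heterocycle has five members, with the ester side chain hanging from C6, now a stereocentre.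

At the saddle point the reacting atoms form a ring of five atoms, and the ester carbonyl is s-cis to the reacting C6-C5 double bond. All geometries, the saddle point's and those of the minima on both sides, come from one optimisation level; every other level is a single-point energy on those structures.

How high is the barrier, and how does the number differ from one level to another? Before any energy, the convention: the level is B3LYP-D3(BJ)/def2-SVP in the gas phase and the energies are given in electronic energy, unless something else is named; a barrier is counted from the separated molecules.

The shifts come before the barriers, beginning with the two levels that share the smaller Pople basis. For this saddle point, in electronic energy in the gas phase, the change from B3LYP-D3(BJ)/def2-SVP to B3LYP/6-31G(d)//B3LYP-D3(BJ)/def2-SVP raises the barrier, counted from the separated molecules, by 3.7 kcal/mol (this shift includes the effect of dropping the dispersion correction). With the dispersion-corrected variant on that same basis, in electronic energy in the gas phase, the change from B3LYP-D3(BJ)/def2-SVP to B3LYP-D3(BJ)/6-31G(d)//B3LYP-D3(BJ)/def2-SVP lowers the barrier, counted from the separated molecules, by 2.1 kcal/mol. Next in line, in electronic energy in the gas phase, the change from B3LYP-D3(BJ)/def2-SVP to M06-2X/6-311+G(d,p)//B3LYP-D3(BJ)/def2-SVP raises the barrier, counted from the separated molecules, by 4.6 kcal/mol. Finally, in electronic energy in the gas phase, the change from B3LYP-D3(BJ)/def2-SVP to ωB97X-D/def2-SVP//B3LYP-D3(BJ)/def2-SVP raises the barrier, counted from the separated molecules, by 3.6 kcal/mol.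

Now the barriers themselves: on the geometries optimised at B3LYP-D3(BJ)/def2-SVP, the saddle point's and those of the minima on both sides, the barrier in electronic energy above the separated molecules in the gas phase comes to 7.6 kcal/mol at B3LYP-D3(BJ)/def2-SVP, 11.3 kcal/mol at B3LYP/6-31G(d), 5.5 kcal/mol at B3LYP-D3(BJ)/6-31G(d), 12.2 kcal/mol at M06-2X/6-311+G(d,p) and 11.2 kcal/mol at ωB97X-D/def2-SVP.

What does ring closure give back? At the geometry's own level the computed value is a -39.3 kcal/mol reaction energy in electronic energy between the separate, relaxed molecules of the two sides at B3LYP-D3(BJ)/def2-SVP in the gas phase. The single points then yield a -39.4 kcal/mol reaction energy in electronic energy between the separate, relaxed molecules of the two sides at B3LYP/6-31G(d)//B3LYP-D3(BJ)/def2-SVP in the gas phase. With the correction term the result is a -43.9 kcal/mol reaction energy in electronic energy between the separate, relaxed molecules of the two sides at B3LYP-D3(BJ)/6-31G(d)//B3LYP-D3(BJ)/def2-SVP in the gas phase. The next level returns a -44.7 kcal/mol reaction energy in electronic energy between the separate, relaxed molecules of the two sides at M06-2X/6-311+G(d,p)//B3LYP-D3(BJ)/def2-SVP in the gas phase. The remaining single point has a -45.4 kcal/mol reaction energy in electronic energy between the separate, relaxed molecules of the two sides at ωB97X-D/def2-SVP//B3LYP-D3(BJ)/def2-SVP in the gas phase.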